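`C=CC[N+:4](=[CH2:7])[O-:6].C=CC[CH:2]=[CH2:8]>>C=CC[N:4]1[CH2:7][CH2:8][C@H:2](CC=C)[O:6]1`

`C=CC[N+:4](=[CH2:7])[O-:6].C1CC1[CH:2]=[CH2:8]>>C=CC[N:4]1[CH2:7][CH2:8][C@H:2](C2CC2)[O:6]1`

The two reactions shown share their class: either one, taken from left to right as drawn, is a 1,3-dipolar cycloaddition of a nitrone to an alkene.

One swap separates the two drawings: C2 carries an allyl group in the allyl member and a cyclopropyl ring in the cyclopropyl member. Left-hand side, for each member: two separate molecules. One is the nitrone, with C7 double-bonded to N4, a positive charge on N4 and a negative charge on O6. The other is the alkene, with C2 double-bonded to the methylene end C8. Right-hand side, for each member: one neutral molecule, with a five-membered ring running N4, C7, C8, C2, O6 and back to N4. The bookkeeping is the same for both members. Two bonds form: C7-C8 and O6-C2. C7-N4 drops to a single bond, and C8-C2 drops to a single bond. Both formal charges are gone. Now the spot of the swapped group. On the left-hand side it sits directly on C2, an atom whose bonds change, at one end of the alkene double bond. On the right-hand side it sits on that same atom, now a ring carbon bonded to O6 and C8.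

A difference of 1.0 kcal/mol or less is too close to call; above that, the lower reaction energy is the more negative or less positive one; the four reaction energies are electronic energies, computed for the gas phase; structures are not part of the comparison: reactants and products are those optimised at B3LYP-D3(BJ)/def2-SVP for both levels; both reaction energies are defined alike: the difference between the separate, relaxed molecules of the two sides, with the left-hand side subtracted.

For the reaction energy at M06-2X/def2-TZVP the calculation returns -36.9 kcal/mol for the allyl member and -34.9 kcal/mol for the cyclopropyl member; the difference comes to 2.0 kcal/mol, and the lower value belongs to the allyl member.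

At ωB97M-V/def2-TZVP the reaction energy of the allyl member is -37.8 kcal/mol and that of the cyclopropyl member -36.3 kcal/mol: the allyl member is lower in reaction energy by 1.5 kcal/mol.

On paper, the cyclopropyl member's reaction forwards and the allyl member's backwards add up to an exchange, whose energy is the cyclopropyl member's reaction energy less the allyl member's.

The allyl member's reaction energy shifts by -0.9 kcal/mol between M06-2X/def2-TZVP and ωB97M-V/def2-TZVP; the cyclopropyl member's shifts by -1.4 kcal/mol: the difference goes from +2.0 kcal/mol to +1.5 kcal/mol, a change of 0.5 kcal/mol.

For this class the count runs over 534 pairs, which draw on 643 reactions: the median sizes are 1.7 kcal/mol for the shift of a reaction energy and 0.3 kcal/mol for the change of a difference; in eight pairs out of ten the change stays at 0.6 kcal/mol or less; a lower member can be named at M06-2X/def2-TZVP in 381 pairs: at ωB97M-V/def2-TZVP the same member is lower in 357, the other in none, and the call is too close in 24; this pair is one of the pairs counted for the class.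

If a pair is a new one of this class, no correction is applied: the difference at M06-2X/def2-TZVP is taken over at ωB97M-V/def2-TZVP, and eight times out of ten that misses by 0.6 kcal/mol or less; the ranking is kept in 357 of 381 ranked pairs; one reaction energy alone shifts by 1.7 kcal/mol in the median, at least double the 0.3 kcal/mol of a difference; the 0.6 kcal/mol reflects how the differences scatter, not how accurate either level is.

The rule, applied to this pair, misses by 0.5 kcal/mol, within the 0.6 kcal/mol allowed; at M06-2X/def2-TZVP as at ωB97M-V/def2-TZVP, the lower reaction energy belongs to the allyl member.

How often such an estimate holds was counted on some computed cases of the class; for further cases it may hold less often.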